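At the reactant end of the path two separate molecules stand, with every bond as drawn on the left of the reaction `Fc1cccc([C:6]#[N+:1][O-:2])c1.C[C:8]#[C:4]Br>>C[c:8]1[c:6](-c2cccc(F)c2)[n:1][o:2][c:4]1Br`. The one molecule, `[O-:2][N+:1]#[C:6]c1cccc(F)c1`, holds a chain of three atoms: C6 is triple-bonded to N1, and N1 is bonded to O2. N1 bears a formal positive charge and O2 a formal negative charge. C6 also carries a benzene ring, with a fluorine atom in the meta position to the point of attachment. The other molecule, `C[C:8]#[C:4]Br`, has C8 and C4 joined by a triple bond, with a methyl group on C8 and a bromine atom on C4.

The step drawn here, read from left to right, is a 1,3-dipolar cycloaddition of a nitrile oxide to an alkyne.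

Two bonds form in the drawn step, C6-C8 and O2-C4. The chain of three atoms and the two alkyne carbons thereby close into a ring of five atoms in `C[c:8]1[c:6](-c2cccc(F)c2)[n:1][o:2][c:4]1Br`: C6, N1, O2, C4 and C8. The drawing fixes which ends meet. C6 joins C8, so the carbon with the fluorinated ring comes to stand next to the carbon with the methyl group. O2 joins C4, so the bromine atom ends up on the ring carbon bonded to oxygen.

The structures supply these facts; the energies and the progress of the two new bonds come from the calculation. Here the level is B3LYP-D3(BJ)/def2-SVP in the gas phase, energies are told in electronic energy and a barrier is measured from the complex of the two partners, save where something else is named. The bond orders are of Wiberg's kind, in the IAO basis and the charges are IAO charges. The path runs in one stage.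

Where does the transition state lie? 24% of the stretch of the path in which the bonds change lies before the transition state. How high does it stand? The climb comes out as a barrier of 20.2 kcal/mol above the complex of the two partners, in electronic energy at B3LYP-D3(BJ)/def2-SVP in the gas phase. Beside it stands a barrier of 22.3 kcal/mol above the complex of the two partners, in electronic energy at ωB97M-V/def2-TZVP//B3LYP-D3(BJ)/def2-SVP in the gas phase. How far have the two forming bonds come at that point? At the transition state the two forming bonds stand, on average, at 19% of their change in bond order; under 40% counts as early and over 60% as late, so it is early; the per cent of the stretch measures something else, the place on the way.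

The atoms to look at there are C6 with C8 and O2 with C4: at 24% of the stretch of the path in which the bonds change, the electronic energy at B3LYP-D3(BJ)/def2-SVP in the gas phase is 20.2 kcal/mol above the complex of the two partners, with C6-C8 at 2.27 Å (bond order 0.24), O2-C4 at 2.30 Å (0.20). Next, the atoms to look at are again C6 and C8, and O2 and C4: at 51% of that stretch the energy is 7.1 kcal/mol, with C6-C8 at 1.93 Å (bond order 0.66), O2-C4 at 2.03 Å (0.51). At 51% of that stretch the path is not yet at its end: the energy there lies 81.8 kcal/mol above the minimum at the product end of the path. The calculation finds a -74.7 kcal/mol reaction energy between the minima at the two ends of the path, in electronic energy at B3LYP-D3(BJ)/def2-SVP in the gas phase.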